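In `CCC[CH2:3][OH:6]`, C3 carries a propyl chain, the hydroxyl oxygen O6 and H3, and O6 carries H6. In `[O:7]=[CH:4]c1ncco1`, C4 carries the carbonyl oxygen O7 and stands on an oxazole ring. The reaction is drawn as `CCC[CH2:3][OH:6].c1coc([CH:4]=[O:7])n1>>CCC[CH:3]=[O:6].c1coc([CH2:4][OH:7])n1`. As drawn, from left to right, this step is an uncatalysed transfer of two hydrogens from an alcohol to a carbonyl group. H3 passes from C3 to C4, and H6 passes from O6 to O7. H3-C3 and O6-H6 break, while H3-C4 and H6-O7 form. C3-O6 rises to a double bond and C4-O7 drops to a single bond.

The forecaster pictured both hydrogens moving in one motion. It reasoned that no metal or acid would be there to polarise the carbonyl. The hydride would have to depart from a poorly activated carbon. The forecaster expected a costly saddle point with both hydrogens only partly bonded. The oxazole ring should make the aldehyde a strongly electrophilic acceptor, and it should bring the barrier somewhat below that of an aliphatic aldehyde. The forecaster reasoned that the propyl chain would give only ordinary stabilisation at C3. For the overall energy, two effects were expected to oppose each other. Reduction should sacrifice the conjugation between carbonyl and ring, and that loss would favour the reactants. The forecaster judged that the ring would make the aldehyde carbon uncomfortable and that its reduction would be welcome. It expected the two effects to nearly cancel, with a slight net release of energy.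

What follows is electronic energy at ωB97M-V/def2-TZVP on geometries from B3LYP-D3(BJ)/def2-SVP in the gas phase, with each barrier counted from the separated molecules, wherever nothing else is named. The calculation gives a 27.5 kcal/mol barrier above the separated molecules, in electronic energy at ωB97M-V/def2-TZVP//B3LYP-D3(BJ)/def2-SVP in the gas phase. The blind forecast of 33.0 kcal/mol for the barrier in electronic energy above the separated molecules at ωB97M-V/def2-TZVP//B3LYP-D3(BJ)/def2-SVP in the gas phase lies 5.5 kcal/mol over the calculated value.

Zero-point energy is the vibrational energy that a molecule keeps even in its lowest state. With that term the step has a 24.4 kcal/mol barrier above the separated molecules, in electronic energy with zero-point energy at ωB97M-V/def2-TZVP//B3LYP-D3(BJ)/def2-SVP in the gas phase. Enthalpy then gives a 23.8 kcal/mol barrier above the separated molecules, in enthalpy at ωB97M-V/def2-TZVP//B3LYP-D3(BJ)/def2-SVP in the gas phase. The next kind of energy brings a 36.5 kcal/mol barrier above the separated molecules, in free energy (harmonic, 1 atm) at ωB97M-V/def2-TZVP//B3LYP-D3(BJ)/def2-SVP in the gas phase. The treatment of the low modes yields a 37.8 kcal/mol barrier above the separated molecules, in free energy (low modes after Grimme, 1 atm) at ωB97M-V/def2-TZVP//B3LYP-D3(BJ)/def2-SVP in the gas phase. A change of standard state leads to a 34.6 kcal/mol barrier above the separated molecules, in free energy (harmonic, 1 M) at ωB97M-V/def2-TZVP//B3LYP-D3(BJ)/def2-SVP in the gas phase. The same change with the low modes after Grimme leads to a 35.9 kcal/mol barrier above the separated molecules, in free energy (low modes after Grimme, 1 M) at ωB97M-V/def2-TZVP//B3LYP-D3(BJ)/def2-SVP in the gas phase.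

The count can also start from the complex of the two partners. From that zero the calculation has a 32.8 kcal/mol barrier above the complex of the two partners, in electronic energy at ωB97M-V/def2-TZVP//B3LYP-D3(BJ)/def2-SVP in the gas phase. The free-energy counterpart is a 29.8 kcal/mol barrier above the complex of the two partners, in free energy (low modes after Grimme, 1 M) at ωB97M-V/def2-TZVP//B3LYP-D3(BJ)/def2-SVP in the gas phase.

Now to where the step leads. The step has a -5.2 kcal/mol reaction energy between the minima at the two ends of the path, in electronic energy at ωB97M-V/def2-TZVP//B3LYP-D3(BJ)/def2-SVP in the gas phase. The path also shows a -4.8 kcal/mol reaction energy between the minima at the two ends of the path, in electronic energy at B3LYP-D3(BJ)/def2-SVP in the gas phase. The molecules show a -4.3 kcal/mol reaction energy between the separate, relaxed molecules of the two sides, in electronic energy at ωB97M-V/def2-TZVP//B3LYP-D3(BJ)/def2-SVP in the gas phase. The blind forecast of -2.0 kcal/mol for the reaction energy in electronic energy between the separate, relaxed molecules of the two sides at ωB97M-V/def2-TZVP//B3LYP-D3(BJ)/def2-SVP in the gas phase lies 2.3 kcal/mol over the calculated value.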